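Start with the groups around the reacting atoms. In `CC(=O)[C:5]#[N+:9][O-:1]` an acetyl group sits on C5, and C5 is tied to N9, which carries the formal positive charge, while O1 at the end carries the negative one. In `C[C:2]1=[CH:3]CCC1=O` the ring is five-membered. C2 bears a methyl group and stands next to the ring ketone, and C3 bears a hydrogen and a ring methylene. The product `CC(=O)[C:5]1=[N:9][O:1][C@:2]2(C)C(=O)CC[C@H:3]12` has two fused rings that share C2 and C3.

Two new bonds are needed. C5-C3 forms and O1-C2 forms. C5-N9 drops to a double bond and C3-C2 drops to a single bond. At the saddle point the reacting atoms make a ring of five atoms. The geometry of that saddle point, and of the minima on both sides, was found at B3LYP-D3(BJ)/def2-SVP in the gas phase; every other level is a single point on those structures.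

How high is the barrier at the geometry's own level? What do the other levels give for it, and how large is each shift? For everything that comes next, energies are given in electronic energy at B3LYP-D3(BJ)/def2-SVP in the gas phase, unless something else is named, and a barrier is counted from the separated molecules.

With the geometry's own level the step has a barrier in electronic energy above the separated molecules at B3LYP-D3(BJ)/def2-SVP in the gas phase that comes to 4.7 kcal/mol. Without the dispersion term in the name, the result is a barrier in electronic energy above the separated molecules at B3LYP/def2-SVP//B3LYP-D3(BJ)/def2-SVP in the gas phase that comes to 13.0 kcal/mol. With the other small basis set the calculation finds a barrier in electronic energy above the separated molecules at B3LYP-D3(BJ)/6-31G(d)//B3LYP-D3(BJ)/def2-SVP in the gas phase that comes to 3.6 kcal/mol. Next in the row stands a barrier in electronic energy above the separated molecules at M06-2X/6-31G(d)//B3LYP-D3(BJ)/def2-SVP in the gas phase that comes to 8.7 kcal/mol. Then comes a barrier in electronic energy above the separated molecules at PBE0-D3(BJ)/def2-TZVP//B3LYP-D3(BJ)/def2-SVP in the gas phase that comes to 8.1 kcal/mol. The row closes with a barrier in electronic energy above the separated molecules at ωB97X-D/def2-TZVP//B3LYP-D3(BJ)/def2-SVP in the gas phase that comes to 12.3 kcal/mol.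

Now the reaction energies. The geometry's own level yields a reaction energy of -41.5 kcal/mol in electronic energy between the separate, relaxed molecules of the two sides at B3LYP-D3(BJ)/def2-SVP in the gas phase. The single points bring a reaction energy of -33.2 kcal/mol in electronic energy between the separate, relaxed molecules of the two sides at B3LYP/def2-SVP//B3LYP-D3(BJ)/def2-SVP in the gas phase, then a reaction energy of -44.5 kcal/mol in electronic energy between the separate, relaxed molecules of the two sides at B3LYP-D3(BJ)/6-31G(d)//B3LYP-D3(BJ)/def2-SVP in the gas phase. After these come a reaction energy of -51.9 kcal/mol in electronic energy between the separate, relaxed molecules of the two sides at M06-2X/6-31G(d)//B3LYP-D3(BJ)/def2-SVP in the gas phase and a reaction energy of -43.9 kcal/mol in electronic energy between the separate, relaxed molecules of the two sides at PBE0-D3(BJ)/def2-TZVP//B3LYP-D3(BJ)/def2-SVP in the gas phase. The sixth entry is a reaction energy of -42.9 kcal/mol in electronic energy between the separate, relaxed molecules of the two sides at ωB97X-D/def2-TZVP//B3LYP-D3(BJ)/def2-SVP in the gas phase.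

Now the shifts of the barrier, in the same order. Going from B3LYP-D3(BJ)/def2-SVP to B3LYP/def2-SVP//B3LYP-D3(BJ)/def2-SVP, in electronic energy in the gas phase, raises the barrier, counted from the separated molecules, by 8.3 kcal/mol. Going from B3LYP-D3(BJ)/def2-SVP to B3LYP-D3(BJ)/6-31G(d)//B3LYP-D3(BJ)/def2-SVP, in electronic energy in the gas phase, lowers the barrier, counted from the separated molecules, by 1.1 kcal/mol. Going from B3LYP-D3(BJ)/def2-SVP to M06-2X/6-31G(d)//B3LYP-D3(BJ)/def2-SVP, in electronic energy in the gas phase, raises the barrier, counted from the separated molecules, by 3.9 kcal/mol. Going from B3LYP-D3(BJ)/def2-SVP to PBE0-D3(BJ)/def2-TZVP//B3LYP-D3(BJ)/def2-SVP, in electronic energy in the gas phase, raises the barrier, counted from the separated molecules, by 3.3 kcal/mol. Going from B3LYP-D3(BJ)/def2-SVP to ωB97X-D/def2-TZVP//B3LYP-D3(BJ)/def2-SVP, in electronic energy in the gas phase, raises the barrier, counted from the separated molecules, by 7.6 kcal/mol.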